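At the reactant end of the path the reaction stands as drawn: `C/[N+:4]([CH2-:8])=[CH:5]/[C:6](C)=O.OC[C:2]#[CH:9]>>C[N:4]1[CH2:8][CH:9]=[C:2](CO)[C@@H:5]1[C:6](C)=O`. As drawn, from left to right, this step is a 1,3-dipolar cycloaddition of an azomethine ylide to an alkyne.

The azomethine ylide is a chain of three atoms, C8, N4 and C5. N4 bears a methyl group and a formal positive charge. C8 is a methylene end with a formal negative charge. C5 carries one hydrogen and the acetyl group, which is attached through C6. In the alkyne, C9 is the terminal carbon with one hydrogen, and C2 is the inner carbon with the hydroxymethyl group.

Two bonds form. C5-C2 joins the carbon that bears the acetyl group to the inner alkyne carbon, and C8-C9 joins the methylene end to the terminal alkyne carbon. The product holds a five-membered ring. Its atoms run N4, C8, C9, C2, C5. In that ring C2-C9, drawn triple in the alkyne, is drawn double, and N4-C5, drawn double in the ylide, is drawn single. The hydroxymethyl group on C2 and the acetyl group on C5 stand on neighbouring ring atoms, C5 is a stereocentre, and N4 keeps its methyl group. Neither N4 nor C8 carries a formal charge in the product.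

For the numbers along the path, energies are given in electronic energy at B3LYP-D3(BJ)/def2-SVP in the gas phase, unless something else is named, and a barrier is counted from the complex of the two partners. Charges are IAO charges and bond orders are Wiberg bond orders in the IAO basis.

Where on the path does the transition state lie? The transition state lies at 31% of the stretch of the path in which the bonds change. How far have the two forming bonds come at that point? At the transition state the two forming bonds stand, on average, at 23% of their change in bond order; under 40% counts as early and over 60% as late, so it is early; the per cent of the stretch measures something else, the place on the way. How high does the transition state stand? The climb comes out as a barrier of 8.5 kcal/mol above the complex of the two partners, in electronic energy at B3LYP-D3(BJ)/def2-SVP in the gas phase. Beside it stands a barrier of 10.2 kcal/mol above the complex of the two partners, in electronic energy at ωB97M-V/def2-TZVP//B3LYP-D3(BJ)/def2-SVP in the gas phase. The shape of the transition state is s-cis: the non-reacting carbonyl group on C5 has its oxygen on the same side of its bond to C5 as the double bond from C5 to N4. The path runs in one stage.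

What do C5-C2 and C8-C9 look like on the far side of the transition state? 51% of the way along the stretch of the path in which the bonds change the electronic energy at B3LYP-D3(BJ)/def2-SVP in the gas phase lies 1.5 kcal/mol above the complex of the two partners; C5-C2 measures 2.38 Å (bond order 0.39), C8-C9 measures 1.92 Å (0.66). And where do C5-C2 and C8-C9 stand further on? 97% of the way along that stretch the energy lies at -44.4 kcal/mol; C5-C2 measures 1.65 Å (bond order 0.90), C8-C9 measures 1.54 Å (0.99).

The path goes on beyond the point at 97% of that stretch: the energy there is still 19.0 kcal/mol above the minimum at the product end of the path. The calculation gives a reaction energy between the minima at the two ends of the path, in electronic energy at B3LYP-D3(BJ)/def2-SVP in the gas phase that comes to -63.4 kcal/mol.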